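In `Cl[C:2]1=[CH:8]C[CH:3]=[CH:1]1.C/[N:5]=[CH:7]/c1cc(F)cc(F)c1>>C[N:5]1[C@H:8]2C[C@H:3]([CH:1]=[C:2]2Cl)[C@@H:7]1c1cc(F)cc(F)c1`, the groups on and beside the reacting atoms can be read from the drawing. The left-hand molecule is a five-membered carbon ring. Its reacting atoms are C3 and C8, each with one hydrogen, and a methylene carbon bridges them. A chlorine sits on C2, the ring atom next to C8, and C1, next to C3, carries a hydrogen. In the other molecule, N5 bears a methyl group. C7, doubly bonded to N5, bears a hydrogen and a phenyl ring with fluorine at both meta positions. Two new bonds are drawn: C3-C7 forms and C8-N5 forms. C7-N5 drops to a single bond, C3-C1 and C2-C8 do the same, and C1-C2 rises to a double bond. The step drawn here, read from left to right, is a hetero-Diels-Alder reaction of a diene with a heterodienophile. At the transition state the reacting atoms form a ring of six atoms, and its shape is endo.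

The saddle point and the minima on both sides were optimised at B3LYP-D3(BJ)/def2-SVP, and each further level below is a single point on those geometries. How high does the saddle point stand at the level of its own geometry? What do the further levels give for this same saddle point, and for the step as a whole? Here the level is B3LYP-D3(BJ)/def2-SVP in the gas phase, energies are told in electronic energy and a barrier is measured from the separated molecules, save where something else is named. For the step as drawn, the calculation gives a 19.6 kcal/mol barrier in electronic energy above the separated molecules at B3LYP-D3(BJ)/def2-SVP in the gas phase. A second functional on the same basis set yields a 16.9 kcal/mol barrier in electronic energy above the separated molecules at PBE0-D3(BJ)/def2-SVP//B3LYP-D3(BJ)/def2-SVP in the gas phase. A third level, with another functional and another basis set, comes out with a 27.7 kcal/mol barrier in electronic energy above the separated molecules at ωB97X-D/def2-TZVP//B3LYP-D3(BJ)/def2-SVP in the gas phase.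

Now the whole step, left side against right. The level of the optimisation yields a reaction energy that comes to -14.3 kcal/mol in electronic energy between the separate, relaxed molecules of the two sides at B3LYP-D3(BJ)/def2-SVP in the gas phase. The second level arrives at a reaction energy that comes to -23.8 kcal/mol in electronic energy between the separate, relaxed molecules of the two sides at PBE0-D3(BJ)/def2-SVP//B3LYP-D3(BJ)/def2-SVP in the gas phase. The third level comes out with a reaction energy that comes to -14.4 kcal/mol in electronic energy between the separate, relaxed molecules of the two sides at ωB97X-D/def2-TZVP//B3LYP-D3(BJ)/def2-SVP in the gas phase.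

How far apart do the barriers stand, measured from the level of the optimisation? From B3LYP-D3(BJ)/def2-SVP to PBE0-D3(BJ)/def2-SVP//B3LYP-D3(BJ)/def2-SVP the barrier, counted from the separated molecules, falls by 2.7 kcal/mol; both barriers are in electronic energy in the gas phase. From B3LYP-D3(BJ)/def2-SVP to ωB97X-D/def2-TZVP//B3LYP-D3(BJ)/def2-SVP the barrier, counted from the separated molecules, rises by 8.1 kcal/mol; both barriers are in electronic energy in the gas phase.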